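Read as drawn, the reactant `N[C:7](=[C:6](N)N)/[CH:8]=[CH:3]/N` is an open chain of four carbons, C3, C8, C7 and C6, with amino groups on three of them. C6, at one end, carries two amino groups. C3, at the other end, carries one amino group and one hydrogen. The inner carbon C7 bears a further amino group, and C8 bears only hydrogen. In the product `N[C:7]1=[CH:8][C@H:3](N)[C:6]1(N)N` the same four carbons make up a four-membered ring. The new bond C6-C3 forms between the chain ends. C6-C7 drops to a single bond, C7-C8 rises to a double bond, and C8-C3 drops to a single bond. Nothing leaves the molecule and no bond is broken outright, and the reacting atoms at the transition state form a ring of four.

From the structures alone, the forecaster reasoned that both chain ends carry amino groups and that this arrangement would give the closure no polarization to help it. It reasoned that the amino lone pairs would have to give up part of their conjugation as C6 and C3 become saturated. The forecaster judged that trading an extended conjugated chain for a small ring with a single remaining double bond should be an energetically unfavourable exchange. A transition state shaped like the ring was therefore expected, with a high barrier. The forecaster pictured one event with one transition state, and it expected no intermediate on the way.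

Before any energy is quoted, the convention needs stating: what follows is electronic energy at B3LYP-D3(BJ)/def2-SVP in the gas phase wherever nothing else is named, with each barrier counted from the minimum at the reactant end of the path. For the bond descriptors, the bond orders are of Wiberg's kind, in the IAO basis and the charges are IAO charges.

The quantity to follow along the path is the separation of the two chain ends and the bond order that goes with it. Partway through the climb, the question is how close C6 and C3 stand: at 51% of the stretch of the path in which the bonds change the electronic energy at B3LYP-D3(BJ)/def2-SVP in the gas phase is 31.5 kcal/mol above the minimum at the reactant end of the path, with C6-C3 at 2.26 Å (bond order 0.32). Where, then, does the top of the profile lie? The calculation locates it precisely: the transition state lies at 59% of the stretch of the path in which the bonds change. On the position of the saddle point: the blind forecast that the transition state would be late does not hold: judged by how far the bond changes have come, the transition state is central.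

The height of that top is the next matter. The calculation gives a barrier of 32.6 kcal/mol in electronic energy above the minimum at the reactant end of the path at B3LYP-D3(BJ)/def2-SVP in the gas phase. On the same geometries, the second functional gives a barrier of 33.0 kcal/mol in electronic energy above the minimum at the reactant end of the path at ωB97M-V/def2-TZVP//B3LYP-D3(BJ)/def2-SVP in the gas phase. On the barrier height: the blind forecast of 34.0 kcal/mol for the barrier in electronic energy above the minimum at the reactant end of the path at B3LYP-D3(BJ)/def2-SVP in the gas phase came out 1.4 kcal/mol too high, which counts as a hit.

Beyond the saddle point the thing to look at is again the contact between the ring-closing carbons, now near the product end: at 98% of the stretch of the path in which the bonds change the electronic energy at B3LYP-D3(BJ)/def2-SVP in the gas phase is 18.4 kcal/mol above the minimum at the reactant end of the path, with C6-C3 at 1.67 Å (bond order 0.85). What remains is the question of whether the profile shows any subdivision between its two ends. On the shape of the path: the blind forecast that the path would run in one stage holds: the path has a single stage.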